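`F[B-:9](F)([CH2:1][CH:8]=[CH2:4])[N+:2](Cc1ccoc1)=[CH2:3]>>F[B:9](F)[N:2](Cc1ccoc1)[CH2:3][CH2:4][CH:8]=[CH2:1]`

`CCC(=O)C[N+:2]([B-:9](F)(F)[CH2:1][CH:8]=[CH2:4])=[CH2:3]>>CCC(=O)C[N:2]([B:9](F)F)[CH2:3][CH2:4][CH:8]=[CH2:1]`

The pair shown is made of two reactions of a single class: each time, from left to right as drawn, a transfer of the allyl group from boron to the imine carbon within the adduct of an allylborane with an imine, over a ring of six, giving an aminoborane.

The single change between the two reactions is one group: the 3-furyl member carries a 3-furyl group where the propanoyl member carries a propanoyl group. The left-hand side of each reaction is one molecule with a formal negative charge on B9 and a formal positive charge on N2. B9 is bonded to two fluorine atoms, to N2 and to C1 of the allyl group, whose C8 is doubly bonded to C4. N2 is doubly bonded to C3, the imine carbon. The right-hand side is a neutral aminoborane, one molecule again. It has one bond that the left-hand side lacks, the new bond C4-C3, and the bond C1-B9 is gone. N2-C3 drops to a single bond, C4-C8 drops to a single bond, and C8-C1 rises to a double bond. The formal charges are gone as well. On both sides of both reactions the changed group stands on a methylene carbon bonded to N2. It therefore sits further off from the atoms whose bonds change, with that methylene carbon between it and N2.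

Gas phase and electronic energy are common to the four reaction energies; for both members the reaction energy is taken between the reactant and the product, each at its lowest located minimum, right-hand side less left-hand side; the four numbers rest on the structures optimised at B3LYP-D3(BJ)/def2-SVP; which member has the lower, that is the more negative, reaction energy is said only for differences above 1.0 kcal/mol.

Taken at M06-2X/def2-TZVP, the reaction energy is -25.5 kcal/mol in the 3-furyl member's case and -26.8 kcal/mol in the propanoyl member's, so that the propanoyl member lies 1.3 kcal/mol lower.

The 3-furyl member's reaction energy at ωB97M-V/def2-TZVP amounts to -25.1 kcal/mol, the propanoyl member's to -26.1 kcal/mol, 1.0 kcal/mol from each other: no lower member is named.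

Subtracting the 3-furyl member's reaction energy from the propanoyl member's gives the energy of a formal exchange: the propanoyl member's reaction forwards, the 3-furyl member's backwards.

Putting ωB97M-V/def2-TZVP in place of M06-2X/def2-TZVP shifts the 3-furyl member's reaction energy by +0.4 kcal/mol and the propanoyl member's by +0.7 kcal/mol: the difference goes from -1.3 kcal/mol to -1.0 kcal/mol, a change of 0.3 kcal/mol.

For this class the count runs over 182 pairs, which draw on 134 reactions: a reaction energy shifts by 0.3 kcal/mol in the median, a difference by 0.2 kcal/mol (sizes only); eight in ten differences change by 0.3 kcal/mol at most; a lower member can be named at M06-2X/def2-TZVP in 128 pairs: at ωB97M-V/def2-TZVP the same member is lower in 113, the other in none, and the call is too close in 15; this pair was itself counted for the class.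

If a further pair from the class is to be judged, the difference at M06-2X/def2-TZVP is kept as the estimate at ωB97M-V/def2-TZVP, with 0.3 kcal/mol either way covering eight cases out of ten; the ranking is kept in 113 of 128 ranked pairs; for a single reaction energy the median shift is 0.3 kcal/mol: above a difference's 0.2 kcal/mol, yet under twice that; the 0.3 kcal/mol reflects how the differences scatter, not how accurate either level is.

This pair: a change of 0.3 kcal/mol in the difference, within the 0.3 kcal/mol that covers eight pairs in ten; the propanoyl member lies lower at M06-2X/def2-TZVP, while at ωB97M-V/def2-TZVP no lower member can be named.

How often such an estimate holds was counted on some computed cases of the class; for further cases it may hold less often.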